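Let us put on the board what the forecaster could see, and what not. It had the two drawn structures, the list of bonds that change, the level and the medium. It had no number of the calculation. The reactant is `C[C@@:4](O)([O:7]O)[CH:1](O)[OH:8]` and the product is `C[C:4](O)([OH:8])[C@H:1](O)[O:7]O`.

We read the drawing ourselves. C4 carries a methyl group, a hydroxyl group and the hydroperoxy group, which is attached through O7. C1 carries a hydrogen and two hydroxyl groups, and one of these is O8. C1 and C4 are bonded to each other. Between the two pictures C4-O7 breaks and C1-O7 forms. On the other side C1-O8 breaks and C4-O8 forms. The reacting atoms C1, C4, O7 and O8 make a ring of four atoms at the saddle point.

Now the forecast. The forecaster pictured both oxygens bridging the two carbons in that ring. It reasoned that oxygen should bridge poorly, so the barrier should be costly. It thought that lone pairs on the neighbouring hydroxyl groups could soften the cost. It expected that this help would leave the barrier large all the same. The forecaster judged the two sides to be alike in bonding, so it expected a swap without a large change in energy. The forecaster concluded that the transition state should be central. It expected C1-O7 and C4-O7 to be stretched to one and the same length there.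

What does the saddle point look like? The calculation gives C4-O8 at 1.89 Å and C1-O7 at 2.25 Å and C4-O7 at 2.43 Å and C1-O8 at 1.81 Å at the transition state. Within the hydroperoxy pair, C4-O7 at the transition state, 2.43 Å, is longer than C1-O7, 2.25 Å. For how much bonding remains we need a definition: by bond order is meant the Wiberg bond order in the IAO basis, by charge the IAO charge, at B3LYP-D3(BJ)/def2-SVP on the data set's geometries. On the oxygen O7, the calculation gives C4-O7 with a bond order of 0.11 at the transition state and C1-O7 with a bond order of 0.17. On the hydroxyl oxygen O8, it gives C1-O8 with a bond order of 0.47 and C4-O8 with a bond order of 0.39. In shares of the change, C4-O7 stands at 89% of its change in bond order, and C1-O7 stands at 16% of its change in bond order. Over the whole ring, the four forming and breaking bonds have made 49% of their change in bond order on average. The charges there are O7 with a charge of -0.54 e and O8 with a charge of -0.59 e.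

How high is it? Our convention for the energies: unless something else is named, an energy here is an electronic energy at B3LYP-D3/TZVP in the gas phase, and a barrier is counted from the reactant as the data set optimised it on its own. Bond orders and charges are ours, at B3LYP-D3(BJ)/def2-SVP on the geometries of the RGD1 data set; the energies are that set's own, at B3LYP-D3/TZVP; the set assigned the saddle point to this reaction with a trained classifier, and it reports no path followed from it at a DFT level. For the forward step the calculation gives a barrier of 67.3 kcal/mol in electronic energy at B3LYP-D3/TZVP in the gas phase (above the reactant as the data set optimised it on its own). For the way back it gives a reverse barrier of 68.6 kcal/mol in electronic energy at B3LYP-D3/TZVP in the gas phase (above the product as the data set optimised it on its own). Between the two sides the calculation gives a -1.4 kcal/mol reaction energy in electronic energy at B3LYP-D3/TZVP in the gas phase (between the molecules of the two sides, each as the data set optimised it on its own).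

We go down the board item by item. On the height: the blind forecast of 58.0 kcal/mol for the barrier in electronic energy at B3LYP-D3/TZVP in the gas phase (above the reactant as the data set optimised it on its own) lies 9.3 kcal/mol under the calculated value. On the look of the saddle point: the blind forecast that the transition state would be central holds: this is a central transition state. On the forming bond of O7: the blind forecast of 2.00 Å for C1-O7 at the transition state is 0.25 Å shorter than the calculated value. On the breaking bond of O7: the forecast of 2.00 Å for C4-O7 is 0.43 Å shorter than the calculated value.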